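Which groups sit on the reacting atoms in `Cc1cc[c:4]([O:1]/[CH:6]=[N:7]/C)nc1>>Cc1cc[c:4]([N:7](C)[CH:6]=[O:1])nc1`? C4 is a carbon of a pyridine ring, bonded directly to the ring nitrogen, and the ring carbon para to C4 carries a methyl group. O1 links C4 to C6, C6 bears one hydrogen, and N7, double-bonded to C6, carries a methyl group. As drawn, from left to right, this step is a Chapman rearrangement.

What is each molecule? The left-hand molecule is a pyridyl formimidate: a chain of three atoms, O1, C6 and N7, hangs from the ring through oxygen. The right-hand molecule is a formamide: the ring hangs from N7, which now bears three groups, namely the ring, its methyl group and the formyl group made up of C6 and O1.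

Which bonds are new, and which are gone? C4-N7 is the new bond on the product side, and C4-O1 is gone: C4 passes from O1 to N7. O1-C6 rises to a double bond, and C6-N7 drops to a single bond. O1 is left with C6 as its sole partner, as the carbonyl oxygen.

Reaction energies are differences between the reactant and the product, each at its lowest located minimum; electronic energies in the gas phase are used throughout; the geometries come from B3LYP-D3(BJ)/def2-SVP and stay the same at both levels.

This step's reaction energy is -24.0 kcal/mol at B3LYP-D3(BJ)/def2-SVP and -22.1 kcal/mol at ωB97M-V/def2-TZVP: the reaction energy shifts by +1.9 kcal/mol.

Among the 151 steps counted for this class, the median shift is +1.2 kcal/mol, with eight of ten between 0.0 kcal/mol and +2.1 kcal/mol; this step, one of those counted, lies inside that span.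

With a further step of this class in hand, add 1.2 kcal/mol to the value at B3LYP-D3(BJ)/def2-SVP, and the result estimates its reaction energy at ωB97M-V/def2-TZVP, allowing 1.2 kcal/mol, as far as that span reaches from the median; what the margin covers is the shift's spread among the counted steps, not the error of either level.

This step by the rule: -24.0 kcal/mol plus 1.2 kcal/mol comes to -22.8 kcal/mol; the value computed at ωB97M-V/def2-TZVP is -22.1 kcal/mol, 0.7 kcal/mol away, inside the margin.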